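Bonds to make and break in `CC(=O)[C:7](C)=[N+:3]=[N-:4].c1cc([C:8]#[CH:1])ccn1>>CC(=O)[C@@:7]1(C)[N:3]=[N:4][CH:1]=[C:8]1c1ccncc1`: C7-C8 forms between the diazo carbon and the inner alkyne carbon, N4-C1 forms between the outer nitrogen and the end carbon of the alkyne, and no bond breaks outright in the drawing. C7-N3 drops to a single bond and C8-C1 drops to a double bond.

The left-hand molecule is a diazo compound. C7 is its diazo carbon and carries a methyl group and an acetyl group, with the carbonyl carbon bonded straight to C7. N3 is the middle nitrogen, with the formal plus charge, and N4 is the outer nitrogen, with the formal minus charge. The right-hand molecule is a pyridine with an ethynyl group at the ring position opposite the ring nitrogen. C8 is the alkyne carbon attached to the pyridine ring, and C1 is the terminal alkyne carbon, carrying one hydrogen.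

New in the product is a five-membered ring of C7, N3, N4, C1 and C8. C7 is now a saturated ring carbon with four single bonds, N3 and N4 bear no formal charge, and C1 and C8 are the two alkene carbons of the ring.

For this reaction's class there is a card (the numbers of one class's reactions, counted together), made from 44 reactions that we computed ourselves; as drawn, each is a 1,3-dipolar cycloaddition of a diazo compound to an alkyne; without exception they pair a diazo compound with a terminal alkyne; for each the path counted is the one that bonds the substituted carbon of the alkyne to the carbon end of the dipole. Measured from the separated molecules, every barrier here is an electronic energy at ωB97M-V/def2-TZVP//B3LYP-D3(BJ)/def2-SVP in the gas phase. Eight of ten barriers of the card lie between 12.3 kcal/mol and 18.8 kcal/mol; the median is 15.3 kcal/mol. As an estimate for a member left out, the median of the others has a mean absolute error of 2.6 kcal/mol; for 55% of the members it lies within two kcal/mol. Without this reaction in the count the card's median, its estimate, is 15.0 kcal/mol. Computed for this reaction itself, the barrier is 16.3 kcal/mol. This reaction's barrier falls inside the span of eight of ten of the card's barriers. By 1.3 kcal/mol the estimate is too low: a miss smaller than the card's mean error, 2.6 kcal/mol. At the saddle point, the card has C7-C8 between 2.24 Å and 2.34 Å in eight of ten reactions and estimates 2.27 Å; calculated: 2.36 Å; the card has N4-C1 between 2.12 Å and 2.33 Å in eight of ten reactions and estimates 2.30 Å; calculated: 2.08 Å.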